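`[CH3:1][OH:8].FC(F)[C:2](C(F)(F)F)=[O:4]>>[CH2:1]=[O:8].FC(F)[C@@H:2](C(F)(F)F)[OH:4]`

`[CH3:1][OH:8].FC(F)(F)[C:2](C1OCCO1)=[O:4]>>[CH2:1]=[O:8].FC(F)(F)[C@H:2](C1OCCO1)[OH:4]`

The two reactions shown share their class: either one, taken from left to right as drawn, is an uncatalysed transfer of two hydrogens from an alcohol to a carbonyl group.

Both reactions have methanol on the left-hand side and formaldehyde on the right-hand side. Next to the methanol stands a ketone with a trifluoromethyl group on its carbonyl carbon C2, and O4 is the carbonyl oxygen. Next to the formaldehyde stands the matching secondary alcohol.

The bond changes are the same in both members. The right-hand side has two bonds that the left-hand side does not: H1-C2 and H8-O4. Gone from the left-hand side are H1-C1 and O8-H8. C1-O8 rises to a double bond, and C2-O4 drops to a single bond.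

One group is changed. The difluoromethyl member has a difluoromethyl group where the 1,3-dioxolan-2-yl member has a 1,3-dioxolan-2-yl group. This second group is a five-membered ring holding two oxygens, attached through the ring carbon that lies between them. On the left-hand side, either group sits directly on C2, the carbonyl carbon. On the right-hand side, it sits on that same atom, which now bears H1 and the hydroxyl oxygen O4. On both sides, the group belongs to a different molecule from C1 and O8.

A reaction energy is, for both members, the difference between the separate, relaxed molecules of the two sides, left-hand side subtracted from right-hand side; lower means further towards the negative; at 1.0 kcal/mol or less apart, two reaction energies are too close to call; the four reaction energies are computed at B3LYP-D3(BJ)/def2-SVP for the gas phase; the four numbers rest on the structures optimised at B3LYP-D3(BJ)/def2-SVP, on which the harmonic frequencies are computed at the same level; the conditions behind a free energy are an ideal gas at 1 atm for each molecule, and 298.15 K.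

The reaction energies in electronic energy are -7.7 kcal/mol (the difluoromethyl member) and -7.0 kcal/mol (the 1,3-dioxolan-2-yl member); with a difference of 0.7 kcal/mol no lower member is named.

In free energy the difluoromethyl member shows a reaction energy of -6.6 kcal/mol, the 1,3-dioxolan-2-yl member one of -5.2 kcal/mol, so that the difluoromethyl member lies 1.4 kcal/mol lower.

Subtracting the difluoromethyl member's reaction energy from the 1,3-dioxolan-2-yl member's gives the energy of a formal exchange: the 1,3-dioxolan-2-yl member's reaction forwards, the difluoromethyl member's backwards.

Between electronic energy and free energy the shifts in reaction energy are +1.1 kcal/mol for the difluoromethyl member, +1.8 kcal/mol for the 1,3-dioxolan-2-yl member; the difference reads +0.7 kcal/mol in electronic energy and +1.4 kcal/mol in free energy and so changes by 0.7 kcal/mol.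

For this class the count runs over 242 pairs, which draw on 215 reactions: a pair's difference changes by a median of 0.4 kcal/mol, against 0.9 kcal/mol for a reaction energy alone, both as sizes; in eight pairs out of ten the change is 0.9 kcal/mol or less; a lower member can be named in electronic energy in 153 pairs: in free energy the same member is lower in 142, the other in none, and the call is too close in 11; the pairs counted for the class include this pair.

If a further pair from the class is to be judged, estimate the difference in free energy by the one in electronic energy; eight times out of ten the two lie within 0.9 kcal/mol; of the 153 ranked pairs the ranking survives in 142; single reaction energies are shifted at least twice as much, 0.9 kcal/mol against 0.4 kcal/mol in the median; what is measured is the change of the kind of energy, not the error of the harmonic treatment.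

Held against that rule, this pair's difference changes by 0.7 kcal/mol, within the rule's 0.9 kcal/mol; no ranking can be given in electronic energy; in free energy the difluoromethyl member is the lower.

How often such an estimate holds was counted on some computed cases of the class; for further cases it may hold less often.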